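Good morning, everyone, and eyes on the board, please. Begin at the reactant end of the path, before any bond has started to change. You have two molecules there, and this is the whole reaction as drawn: `N#CC[N:1]=[N+:3]=[N-:4].c1csc([C:5]#[CH:6])c1>>N#CC[n:1]1[n:3][n:4][cH:6][c:5]1-c1cccs1`. As drawn, from left to right, this step is a 1,3-dipolar cycloaddition of an azide to an alkyne.

What do you have on the left? The azide is `N#CC[N:1]=[N+:3]=[N-:4]`, a chain of three nitrogens: N1, N3 and N4. N3 in the middle carries the formal positive charge, N4 at the end carries the formal negative charge, and N1 at the other end carries the substituent. What is that substituent? It is a methylene carbon bearing a cyano group, in other words a cyanomethyl group.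

The alkyne is `[CH:6]#[C:5]c1cccs1`. Its triple bond runs between C5 and C6. C6 is the end carbon and bears one hydrogen. C5 bears the thiophene ring, joined through the ring carbon next to the sulfur.

Now look to the right, at the product `N#CC[n:1]1[n:3][n:4][cH:6][c:5]1-c1cccs1`. Which atoms have been joined? Two bonds form, N1-C5 and N4-C6. You can read this straight off the labels: N1 and N4 are the two ends of the azide chain, and C5 and C6 are the two ends of the alkyne. The new bonds close a five-membered triazole ring, which runs from N1 through N3, N4, C6 and C5 and back to N1.

Does anything break? No atom leaves, and every atom of the two reactants is still there in the product. N1-N3, N3-N4 and C5-C6 all remain as bonds of the new ring, and each of the three gives up bond order.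

What sits on the reacting atoms? As drawn, the substituted nitrogen N1 meets the substituted carbon C5, and the bare end N4 meets C6, the carbon with the hydrogen. In the product, N1 keeps its cyanomethyl group and C5 keeps its thiophene ring, and these two atoms are neighbours in the triazole. C6 keeps its hydrogen, and N3 and N4 bear no substituent.

What shape do the reacting atoms make on the way? At the saddle point N1, N3, N4, C6 and C5 form a ring of five atoms.

How far a bond has come means the share that it has made of its change in Wiberg bond order between the path's two ends; energies are electronic, at B3LYP-D3(BJ)/def2-SVP, in the gas phase, counted from the complex of the two partners. The barrier comes to 19.5 kcal/mol, the reaction energy to -65.5 kcal/mol. At the saddle point N1-C5 measures 2.26 Å (bond order 0.23) and N4-C6 measures 2.12 Å (bond order 0.33). At the saddle point the two forming bonds have come 22% of their way on the mean; its class, 145 steps computed alike, has a median of 22%, with eight of ten from 21% to 24%: this step lies at that median. Halved at the median of their reaction energies, -66.6 kcal/mol, these steps show a median of 21% at the saddle points of the more downhill half and of 22% in the other half: in this class the two halves do not part clearly; this step is of the less downhill half. Beside two other classes computed alike, from the most downhill on, each with its median reaction energy and the median of how far the bonds have come at its saddle points: this step's own class, 145 steps: -66.6 kcal/mol, 22%; 45 steps of the kind a 1,3-dipolar cycloaddition of an azimine to an alkene: -26.9 kcal/mol, 39%; 73 steps of the kind a 1,5-shift of an acyl group between the two oxygens of an enol ester of a 1,3-dicarbonyl compound: +0.3 kcal/mol, 50%.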